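Which of the two new bonds has come further when the system stands at the saddle point? I start from the drawing: `C1C[N+:5]([O-:6])=[CH:9]C1.O=[N+]([O-])c1ccc([N:3]=[C:8]=O)cc1>>O=[N+]([O-])c1ccc([N:3]2[C@@H:9]3CCC[N:5]3[O:6][C:8]2=O)cc1`.

The step drawn here, read from left to right, is a 1,3-dipolar cycloaddition of a nitrone to an isocyanate.

Partner A is `[O-:6][N+:5]1=[CH:9]CCC1`, which bears N5, O6 and C9, and partner B is `O=[C:8]=[N:3]c1ccc([N+](=O)[O-])cc1`, which bears N3 and C8.

I read partner A. Its ring has five atoms. N5 sits in that ring with a positive formal charge, carries O6 with a negative formal charge, and is double-bonded to C9. C9 bears one hydrogen. Now partner B. N3 is double-bonded to C8, and C8 also holds a doubly bonded oxygen. N3 carries a benzene ring, and the nitro group stands opposite it on that ring.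

Now the bonds. Two bonds form: C9-N3 and O6-C8. C9-N5 drops to a single bond. N3-C8 drops to a single bond too. So a new ring closes through N3, C9, N5, O6 and C8, and C8 keeps its doubly bonded oxygen.

How long are the two new contacts at the saddle point? The optimised structure has 2.33 Å for C9-N3 and 1.56 Å for O6-C8 at the transition state. The product has C9-N3 at 1.46 Å at the product end of the path and O6-C8 at 1.37 Å.

How far has each bond come? I need a measure for that. By bond order is meant the Wiberg bond order in the IAO basis, by charge the IAO charge, at B3LYP-D3(BJ)/def2-SVP. The calculation finds a C9-N3 bond order of 0.20 at the transition state and an O6-C8 bond order of 0.69. At the transition state, O6-C8 is further along than C9-N3. In terms of progress, C9-N3 has made 21% of its change in bond order at the transition state, and O6-C8 has made 67% of its change in bond order. This is a central transition state.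

What moves along the path at this point? The saddle point has a single imaginary frequency of 154i cm-1, and C9-N3 makes up 81% of the stretching of the two forming bonds in the imaginary mode.

Which partner gives up electrons? I compare the two atoms that carry negative charge. Partner A has -0.53 e on O6 at the reactant end of the path, and then -0.32 e on O6 at the transition state. Partner B has -0.30 e on N3 at the reactant end of the path, and then -0.43 e on N3 at the transition state.

Now the energies. Here the level is ωB97M-V/def2-TZVP//B3LYP-D3(BJ)/def2-SVP in the gas phase, energies are told in electronic energy and a barrier is measured from the complex of the two partners, save where something else is named.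

What does it cost to bend each partner into shape? The electronic distortion energy of partner B at B3LYP-D3(BJ)/def2-SVP in the gas phase, 41.3 kcal/mol, is larger than that of partner A, 13.2 kcal/mol. Between the bent partners I find an electronic interaction energy of -53.8 kcal/mol between the two distorted partners at the transition state at B3LYP-D3(BJ)/def2-SVP in the gas phase.

How high is the climb? The calculation gives an 11.1 kcal/mol barrier above the complex of the two partners, in electronic energy at ωB97M-V/def2-TZVP//B3LYP-D3(BJ)/def2-SVP in the gas phase.

Where does the step end? It ends with a reaction energy of -25.9 kcal/mol between the minima at the two ends of the path, in electronic energy at ωB97M-V/def2-TZVP//B3LYP-D3(BJ)/def2-SVP in the gas phase.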